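Here is the problem as it is set. We have the reaction `[NH:2]=[CH2:5].C/[C-:3]=[NH+:7]\[CH2:8]C>>C[C:3]#[N:7].C[CH2:8][CH2:5][NH2:2]`, in which two reactants give two products. How high is the barrier, and which of C8-N7 and N2-H7 is further along at the transition state? The convention for the answer: what follows is electronic energy at B3LYP-D3/TZVP in the gas phase wherever nothing else is named, with each barrier counted from the separate reactants, each as the data set optimised it on its own. The RGD1 data set gives the energies, at B3LYP-D3/TZVP; ours, on the set's geometries, are the bond orders and charges, at B3LYP-D3(BJ)/def2-SVP; the set assigned the saddle point to this reaction with a trained classifier, and it reports no path followed from it at a DFT level.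

We begin with the drawn structures. One reactant, `[CH2:5]=[NH:2]`, has a double bond between N2 and C5. The other reactant, `C/[C-:3]=[NH+:7]\[CH2:8]C`, carries a formal negative charge on C3 and a formal positive charge on N7, and N7 bears both H7 and the ethyl carbon C8. In the products we find `C[C:3]#[N:7]` and `C[CH2:8][CH2:5][NH2:2]`. Setting the two sides next to each other, we read off four changes. N2-H7 forms. C5-C8 forms. H7-N7 breaks. C8-N7 breaks. The atoms N2, C5, C8, N7 and H7 make a ring of five at the saddle point.

What kind of transition state does that ring suggest? The forecaster reasoned that handing a saturated carbon from nitrogen to carbon is the costly part, so the barrier should be high in spite of the strong driving force that it expected from turning a charge-separated reactant into two neutral molecules. The forecaster pictured a saddle point dominated by the transfer of H7, with H7 expected roughly equidistant from the two nitrogens. It reasoned that C8-N7 would be stretched beyond a normal single bond but not severed.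

Now we turn to the energies. For the climb the calculation gives a 41.6 kcal/mol barrier in electronic energy at B3LYP-D3/TZVP in the gas phase (above the separate reactants, each as the data set optimised it on its own). On that height: the blind forecast of 44.0 kcal/mol for the barrier in electronic energy at B3LYP-D3/TZVP in the gas phase (above the separate reactants, each as the data set optimised it on its own) was 2.4 kcal/mol too high. For the balance of the two sides the calculation gives a reaction energy of -59.7 kcal/mol in electronic energy at B3LYP-D3/TZVP in the gas phase (between the molecules of the two sides, each as the data set optimised it on its own). The way back then faces a reverse barrier of 101.3 kcal/mol in electronic energy at B3LYP-D3/TZVP in the gas phase (above the separate products, each as the data set optimised it on its own).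

Next we ask where the atoms of the ring sit. The calculated saddle point has lengths of 1.43 Å for N2-H7 and 2.55 Å for C5-C8 and 1.14 Å for H7-N7 and 2.30 Å for C8-N7 at the transition state. On the position of the hydrogen: the forecast of 1.25 Å for N2-H7 was 0.18 Å too short. On the bond between nitrogen and the ethyl carbon: the forecast of 2.05 Å for C8-N7 was 0.25 Å too short.

Distances alone do not tell us how far a bond has changed, so we need a second yardstick, and we fix its meaning here: by bond order is meant the Wiberg bond order in the IAO basis, by charge the IAO charge, at B3LYP-D3(BJ)/def2-SVP on the data set's geometries. For the two breaking bonds the calculation says that the bond order of C8-N7 at the transition state, 0.31, is smaller than that of H7-N7, 0.59. For the two forming bonds, the bond order of N2-H7 at the transition state, 0.30, and that of C5-C8, 0.27, are about the same. Expressed as shares of the whole change, C8-N7 has made 68% of its change in bond order at the transition state, and N2-H7 has made 32% of its change in bond order. That brings us to the second question of the problem: at the transition state, N2-H7 is less advanced than C8-N7. The forecaster's picture of a saddle point dominated by the transfer of H7 did not hold. For the ring as a whole the calculation gives a synchronicity of 0.77 at the transition state, and the four forming and breaking bonds have made 40% of their change in bond order on average at the transition state.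

In short: a barrier of 41.6 kcal/mol in electronic energy at B3LYP-D3/TZVP in the gas phase (above the separate reactants, each as the data set optimised it on its own); C8-N7 further along than N2-H7 at the transition state.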